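Notes to self on this step. In `CS[c:5]1[cH:7][cH:8][cH:3]o1` the methylthio group sits on C5, one of the two ring carbons bonded to the furan oxygen, and the other one, C3, carries hydrogen. In `COC(=O)OC[CH:6]=[O:9]` the aldehyde carbon C6 bears a methylene group, and the carbonate oxygen is bonded to that methylene. The step as drawn: `CS[c:5]1o[cH:3][cH:8][cH:7]1.COC(=O)OC[CH:6]=[O:9]>>COC(=O)OC[C@H:6]1[C@@:5]2(SC)O[C@H:3]([CH:8]=[CH:7]2)[O:9]1`.

The step drawn here, read from left to right, is a hetero-Diels-Alder reaction of a diene with a heterodienophile.

Two bonds form, C5-C6 and C3-O9. In the same step C7-C8 rises to a double bond, and C5-C7, C8-C3 and C6-O9 each drop to a single bond.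

The forecaster reasoned that the methylthio group should raise the reactivity of the furan ring as a diene. It judged the aldehyde weakly activated because the pull of the carbonate should be weak from one carbon away. It expected a barrier of the kind that uncatalysed reactions of furans with such carbonyls would carry. The forecaster reasoned that the furan ring should pay a cost on reacting and that the bridged product should cost energy too. It expected the two new sigma bonds to pay against this in place of two pi bonds. It concluded that the step should release energy overall.

Unless something else is named, barriers are counted from the separated molecules and given in electronic energy, in the gas phase, at ωB97M-V/def2-TZVP//B3LYP-D3(BJ)/def2-SVP. This step's numbers are for its exo transition state.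

The calculation finds a barrier that comes to 24.6 kcal/mol in electronic energy above the separated molecules at ωB97M-V/def2-TZVP//B3LYP-D3(BJ)/def2-SVP in the gas phase. On the height of the saddle point, the blind forecast of 27.0 kcal/mol for the barrier in electronic energy above the separated molecules at ωB97M-V/def2-TZVP//B3LYP-D3(BJ)/def2-SVP in the gas phase was 2.4 kcal/mol too high.

Now the kinds of energy. Zero-point energy is the vibrational energy that a molecule keeps even in its lowest state. Including it leaves a barrier that comes to 26.4 kcal/mol in electronic energy with zero-point energy above the separated molecules at ωB97M-V/def2-TZVP//B3LYP-D3(BJ)/def2-SVP in the gas phase. Enthalpy comes next, with a barrier that comes to 25.6 kcal/mol in enthalpy above the separated molecules at ωB97M-V/def2-TZVP//B3LYP-D3(BJ)/def2-SVP in the gas phase. Free energy brings a barrier that comes to 40.5 kcal/mol in free energy (harmonic, 1 atm) above the separated molecules at ωB97M-V/def2-TZVP//B3LYP-D3(BJ)/def2-SVP in the gas phase. The treatment of the low modes matters for the next entry, a barrier that comes to 41.0 kcal/mol in free energy (low modes after Grimme, 1 atm) above the separated molecules at ωB97M-V/def2-TZVP//B3LYP-D3(BJ)/def2-SVP in the gas phase. Changing the standard state gives a barrier that comes to 38.6 kcal/mol in free energy (harmonic, 1 M) above the separated molecules at ωB97M-V/def2-TZVP//B3LYP-D3(BJ)/def2-SVP in the gas phase. With the low modes after Grimme once again, the same change gives a barrier that comes to 39.1 kcal/mol in free energy (low modes after Grimme, 1 M) above the separated molecules at ωB97M-V/def2-TZVP//B3LYP-D3(BJ)/def2-SVP in the gas phase.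

Now the starting point. Everything so far counts from the separated molecules. The other zero is the complex that the two partners form. Counted from there, the calculation has a barrier that comes to 30.7 kcal/mol in electronic energy above the complex of the two partners at ωB97M-V/def2-TZVP//B3LYP-D3(BJ)/def2-SVP in the gas phase. The free-energy count from the complex comes out as a barrier that comes to 34.7 kcal/mol in free energy (harmonic, 1 M) above the complex of the two partners at ωB97M-V/def2-TZVP//B3LYP-D3(BJ)/def2-SVP in the gas phase. Counted from the complex of the two partners the barrier in electronic energy at B3LYP-D3(BJ)/def2-SVP in the gas phase is 9.7 kcal/mol higher than counted from the separated molecules. The depth of the complex is no sharp number here: in a double-zeta basis close partners borrow each other's basis functions, and that lowers both the complex and the transition state by a few kcal/mol against the separated molecules.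

Where the step leads: the two sides show a -2.0 kcal/mol reaction energy in electronic energy between the separate, relaxed molecules of the two sides at ωB97M-V/def2-TZVP//B3LYP-D3(BJ)/def2-SVP in the gas phase. The blind forecast of -9.0 kcal/mol for the reaction energy in electronic energy between the separate, relaxed molecules of the two sides at ωB97M-V/def2-TZVP//B3LYP-D3(BJ)/def2-SVP in the gas phase was 7.0 kcal/mol too low. The path itself has a 6.4 kcal/mol reaction energy in electronic energy between the minima at the two ends of the path at ωB97M-V/def2-TZVP//B3LYP-D3(BJ)/def2-SVP in the gas phase. The same two minima show a 13.7 kcal/mol reaction energy in electronic energy between the minima at the two ends of the path at B3LYP-D3(BJ)/def2-SVP in the gas phase.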